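`O=c1o[cH:4][cH:7][cH:3][cH:5]1.O=[N+]([O-])c1ccc([C:8]#[CH:1])cc1`

Two carbon-carbon bonds have to be made in this step, C5-C8 and C4-C1, and no bond has to be broken outright: `O=c1o[cH:4][cH:7][cH:3][cH:5]1.O=[N+]([O-])c1ccc([C:8]#[CH:1])cc1>>O=C1O[C@H:4]2[CH:7]=[CH:3][C@@H:5]1[C:8](c1ccc([N+](=O)[O-])cc1)=[CH:1]2`. The ring partner is a six-membered ring that holds one oxygen atom and a carbonyl carbon. C4 is the ring carbon bonded to that oxygen, C5 is the ring carbon bonded to the carbonyl carbon, and C7 and C3 lie between them, in the sequence C4, C7, C3, C5. The alkyne partner has two carbons joined by a triple bond: C1 carries one hydrogen, and C8 carries a phenyl ring with a nitro group at the opposite ring position. Each new bond joins one end of the four-carbon stretch of the ring to one alkyne carbon: C4 meets C1, and C5 meets C8. The nitrophenyl group therefore stays on C8, now bonded to C5, and the hydrogen stays on C1, now bonded to C4. In the drawn product C4 and C5 are joined by three bridges of two atoms each: C7 and C3, C1 and C8, and the ring oxygen with the carbonyl carbon. As drawn, C3-C7 gains double-bond character, C5-C3 and C7-C4 each drop to a single bond, and C8-C1 drops to a double bond.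

The step drawn here, read from left to right, is a Diels-Alder reaction of a 2-pyrone with an alkyne. Bond orders are Wiberg bond orders in the IAO basis and charges are IAO charges. Barriers are counted from the complex of the two partners; unless something else is named they are given in electronic energy, in the gas phase, at B3LYP-D3(BJ)/def2-SVP.

The atoms to look at are the pairs C5 with C8 and C4 with C1. 4% into the stretch of the path in which the bonds change, the electronic energy at B3LYP-D3(BJ)/def2-SVP in the gas phase stands at 13.5 kcal/mol above the complex of the two partners; C5-C8 is 2.80 Å long (bond order 0.04), C4-C1 is 2.44 Å long (0.09). Where does the transition state lie? The transition state comes at 34% of the stretch of the path in which the bonds change. For this saddle point the calculation gives a barrier in electronic energy above the complex of the two partners at B3LYP-D3(BJ)/def2-SVP in the gas phase that comes to 24.3 kcal/mol. Beside it stands a barrier in electronic energy above the complex of the two partners at ωB97M-V/def2-TZVP//B3LYP-D3(BJ)/def2-SVP in the gas phase that comes to 28.1 kcal/mol. How far have the bond changes come there? Judged by how far the bond changes have come at the transition state, 34% on average (under 40% early, over 60% late), the transition state is early; the per cent of the stretch says where it lies on the way, which is another measure. Do C5-C8 and C4-C1 change together or one after the other? Along the path C4-C1 changes before C5-C8. Along the path the bonds change in one stage. Which of the two has come further at the transition state? At the transition state, C5-C8 is less advanced than C4-C1. The same two atom pairs, C4 with C1 and C5 with C8, give the distances at that saddle point. 34% into the stretch of the path in which the bonds change, the electronic energy at B3LYP-D3(BJ)/def2-SVP in the gas phase stands at 24.3 kcal/mol above the complex of the two partners; C5-C8 is 2.56 Å long (bond order 0.20), C4-C1 is 1.98 Å long (0.47). At 34% of that stretch the path is not yet at its end: the energy there lies 53.6 kcal/mol above the minimum at the product end of the path. The drawn step carries a reaction energy of -29.3 kcal/mol in electronic energy between the minima at the two ends of the path at B3LYP-D3(BJ)/def2-SVP in the gas phase.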